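What is actually attached to the atoms that react? The reaction as drawn is `CO[C@@H]1[C@@H](C#N)[C@H:6]2[C:2](=O)[O:3][C@@H:9]1[CH:7]=[CH:8]2>>O=[C:2]=[O:3].CO[C@@H]1[C@@H](C#N)[CH:6]=[CH:8][CH:7]=[CH:9]1`. Start on the left. C6 carries one hydrogen and is bonded to C2, to C8 and to the ring carbon that bears the cyano group. C9 also carries one hydrogen and is bonded to O3, to C7 and to the ring carbon that bears the methoxy group. The cyano group therefore stands next to C6, and the methoxy group stands next to C9. C2 holds a carbonyl oxygen and is singly bonded to O3. C7 and C8 share the one carbon-carbon double bond of the left-hand structure. Three bridges span C6 and C9: C2 with O3, C7 with C8, and the two substituted carbons.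

Comparing the two sides, C6-C2 breaks and C9-O3 breaks. O3-C2 rises to a double bond, C6-C8 rises to a double bond, C7-C9 rises to a double bond, and C8-C7 drops to a single bond. The step drawn here, read from left to right, is a retro-Diels-Alder loss of carbon dioxide from the bicyclic adduct of a 2-pyrone and an alkene.

How high is the barrier to this change? A sceptic wants three things settled before accepting any figure. Where does the count begin, which level of theory supplies the energies, and what surrounds the molecule? The convention comes before the figure: barriers are counted from the reactant at its lowest located minimum; unless something else is named they are given in electronic energy, in the gas phase, at ωB97M-V/def2-TZVP//B3LYP-D3(BJ)/def2-SVP. The step then faces a barrier of 40.7 kcal/mol above the reactant at its lowest located minimum, in electronic energy at ωB97M-V/def2-TZVP//B3LYP-D3(BJ)/def2-SVP in the gas phase.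

What happens if the count begins elsewhere? The reactant end of the path has a minimum of its own, and from there the calculation has a barrier of 40.0 kcal/mol above the minimum at the reactant end of the path, in electronic energy at ωB97M-V/def2-TZVP//B3LYP-D3(BJ)/def2-SVP in the gas phase.

Next, what does the figure owe to the level of theory, if the structures stay untouched? The barrier in electronic energy above the reactant at its lowest located minimum in the gas phase, always with the saddle point and the minima on both sides as optimised at B3LYP-D3(BJ)/def2-SVP, comes to 33.7 kcal/mol at B3LYP-D3(BJ)/def2-SVP, 41.2 kcal/mol at M06-2X/6-311+G(d,p), 41.4 kcal/mol at ωB97X-D/def2-SVP, 38.8 kcal/mol at ωB97X-D/def2-TZVP and 40.7 kcal/mol at ωB97M-V/def2-TZVP.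

All of these energies rest on geometries from one level, which makes that level the yardstick to test each of the others against. How far does each one sit from it? With B3LYP-D3(BJ)/def2-SVP as the reference, M06-2X/6-311+G(d,p)//B3LYP-D3(BJ)/def2-SVP gives a barrier, counted from the reactant at its lowest located minimum, that is 7.5 kcal/mol higher, in electronic energy in the gas phase. Next, with B3LYP-D3(BJ)/def2-SVP as the reference, ωB97X-D/def2-SVP//B3LYP-D3(BJ)/def2-SVP gives a barrier, counted from the reactant at its lowest located minimum, that is 7.7 kcal/mol higher, in electronic energy in the gas phase. Last of the three, with B3LYP-D3(BJ)/def2-SVP as the reference, ωB97X-D/def2-TZVP//B3LYP-D3(BJ)/def2-SVP gives a barrier, counted from the reactant at its lowest located minimum, that is 5.1 kcal/mol higher, in electronic energy in the gas phase.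

One question about the surroundings is still open: does a continuum around the molecule alter the count? At B3LYP-D3(BJ)/def2-SVP, in electronic energy, a conductor-like polarizable continuum model of acetonitrile in place of the gas phase lowers the barrier, counted from the reactant at its lowest located minimum, by 2.3 kcal/mol. At B3LYP-D3(BJ)/def2-SVP, in electronic energy, the SMD (solvation model based on density) continuum model of acetonitrile in place of the gas phase lowers the barrier, counted from the reactant at its lowest located minimum, by 1.9 kcal/mol.

The other solvent needs the same test. At B3LYP-D3(BJ)/def2-SVP, in electronic energy, a conductor-like polarizable continuum model of toluene in place of the gas phase lowers the barrier, counted from the reactant at its lowest located minimum, by 1.1 kcal/mol. At B3LYP-D3(BJ)/def2-SVP, in electronic energy, the SMD (solvation model based on density) continuum model of toluene in place of the gas phase moves the barrier, counted from the reactant at its lowest located minimum, by 0.9 kcal/mol, which counts as about the same.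

Where does the step lead, with carbon dioxide gone and `CO[C@H]1C=CC=C[C@@H]1C#N` left behind? The path closes with a reaction energy of -6.7 kcal/mol between the minima at the two ends of the path, in electronic energy at ωB97M-V/def2-TZVP//B3LYP-D3(BJ)/def2-SVP in the gas phase. The path also shows a reaction energy of -8.9 kcal/mol between the minima at the two ends of the path, in electronic energy at B3LYP-D3(BJ)/def2-SVP in the gas phase.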